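`O=S(=O)(c1ccccc1)[CH:7]=[N+:6]=[N-:8].FC(F)[C:9]#[CH:4]>>O=S(=O)(c1ccccc1)[C@@H:7]1[N:6]=[N:8][CH:4]=[C:9]1C(F)F`

`[CH2:7]=[N+:6]=[N-:8].FC(F)[C:9]#[CH:4]>>FC(F)[C:9]1=[CH:4][N:8]=[N:6][CH2:7]1`

As drawn, from left to right, either reaction is a 1,3-dipolar cycloaddition of a diazo compound to an alkyne.

The single change between the two structures stands on C7: the phenylsulfonyl member carries a phenylsulfonyl group there, bonded through its sulfur atom, and the hydrogen member carries a hydrogen atom in that position. The sulfur atom bears two oxygen atoms and a phenyl ring. Beside this position, C7 carries one hydrogen atom in both members, and the diazo compound of the hydrogen member is diazomethane. Both diazo compounds contain the chain C7, N6, N8, with a formal positive charge on N6 and a formal negative charge on N8. The partner is the same terminal alkyne in both reactions: C4 bears a hydrogen atom, C9 bears a difluoromethyl group, and the two carbons are joined by a triple bond. Two bonds form, C7-C9 and N8-C4, and no bond breaks. C7-N6 drops to a single bond, and C9-C4 becomes a double bond. The varied group therefore sits directly on a reacting atom, at one end of the new bond C7-C9. Each product is a neutral five-membered ring of C7, N6, N8, C4 and C9, with one double bond between the two nitrogens and another between C4 and C9. In the product of the phenylsulfonyl member, C7 is a stereocentre drawn in one configuration; in that of the hydrogen member, C7 is a methylene carbon.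

Two barriers that lie 1.0 kcal/mol or less apart count as too close to call; either member's barrier starts from the separated molecules; the barriers are told in electronic energy, all of them at B3LYP-D3(BJ)/def2-SVP; one set of geometries, from the gas phase, serves both media.

The barriers in the gas phase are 8.0 kcal/mol for the phenylsulfonyl member and 7.1 kcal/mol for the hydrogen member; the gap, 0.9 kcal/mol, is too close to call.

In a conductor-like polarizable continuum model of toluene one finds a barrier of 9.4 kcal/mol for the phenylsulfonyl member and of 8.1 kcal/mol for the hydrogen member: the hydrogen member has the lower one, by 1.3 kcal/mol.

Going from the gas phase to the conductor-like model of toluene, the barrier of the phenylsulfonyl member moves by +1.4 kcal/mol, that of the hydrogen member by +1.0 kcal/mol; the gap, the hydrogen member's barrier less the phenylsulfonyl member's, goes from -0.9 kcal/mol to -1.3 kcal/mol: a move of 0.4 kcal/mol.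

Across 326 counted pairs of 312 reactions in this class, the median size of a barrier's move is 0.9 kcal/mol, that of a gap's move 0.3 kcal/mol; 0.7 kcal/mol or less holds for eight of ten gaps; where the gap is called in the gas phase, in 225 pairs, the order holds in the conductor-like model of toluene in 211, turns in none and is too close to call in 14; this pair is among those counted.

As for a further pair of this class, what the gap is in the gas phase serves as the estimate in the conductor-like model of toluene, and 0.7 kcal/mol is what eight of ten keep within; the barriers themselves move at least twice as far: 0.9 kcal/mol in the median against 0.3 kcal/mol; none of these numbers says how accurate the continuum model is.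

For this pair the gap's move is 0.4 kcal/mol: within the 0.7 kcal/mol of eight in ten; the order of the two is too close to call in the gas phase and called in the conductor-like model of toluene, with the hydrogen member the lower.

How often such an estimate holds was counted on some computed cases of the class; for further cases it may hold less often.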